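`C[C:7]([CH:4]=[CH2:9])=[CH2:3].O=C[C:8](Br)=[CH2:5]`

One group separates the two reactions: C7 of the diene bears a methyl group in one member, `C=CC(=C)C`, and a methylsulfonyl group in the other, `C=CC(=C)S(C)(=O)=O`. Both dienes meet the same partner, `[CH2:5]=[C:8](Br)C=O`, whose C8 carries bromine and the formyl group and whose C5 is a methylene end. The methylsulfonyl member runs as `CS(=O)(=O)[C:7]([CH:4]=[CH2:9])=[CH2:3].O=C[C:8](Br)=[CH2:5]>>CS(=O)(=O)[C:7]1=[CH:4][CH2:9][CH2:5][C@@:8](Br)(C=O)[CH2:3]1`, and the methyl member differs from it at that one group on C7.

Two bonds form, C9-C5 and C3-C8, and a ring of six atoms closes. C4-C7 rises to a double bond, while C9-C4, C7-C3 and C5-C8 each drop to a single bond. The varied group therefore stands on an atom that forms no new bond. That atom is next to C3, one end of C3-C8, and two bonds away from C9, one end of C9-C5. What does the change on C7 do to the barrier, and what does each transition state look like?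

What follows is electronic energy at ωB97M-V/def2-TZVP on geometries from B3LYP-D3(BJ)/def2-SVP in the gas phase wherever nothing else is named, with each barrier counted from the separated molecules. Across the change on C7, from the methyl member to the methylsulfonyl member the barrier in electronic energy above the separated molecules at ωB97M-V/def2-TZVP//B3LYP-D3(BJ)/def2-SVP in the gas phase goes down by 1.9 kcal/mol, from 15.1 kcal/mol to 13.2 kcal/mol.

In each member the reacting atoms of the transition state form a ring of six atoms, and the approach is endo, with the formyl group s-cis to the C5-C8 double bond. Bond orders are Wiberg bond orders in the IAO basis, at B3LYP-D3(BJ)/def2-SVP. The bond beside the varied group is C3-C8, and its partner in the ring closure is C9-C5. Which of these two has come further in each member? C9-C5 is further along than C3-C8 at the transition state of the methyl member, and at the transition state of the methylsulfonyl member, C9-C5 is further along than C3-C8. Where does this saddle point lie on the path? In the calculation, the transition state is early in both members. Set side by side, the two members are about the same in the mean share of their change in bond order that the two forming bonds have made, the share of its change in bond order that C9-C5 has made, the share of its change in bond order that C3-C8 has made and the synchronicity, all at the transition state.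

Where does each step end? Once the ring has closed, C8 carries bromine and the formyl group, and the varied group sits on C7 of the new double bond. For the two products, the reaction energy in electronic energy between the separate, relaxed molecules of the two sides at ωB97M-V/def2-TZVP//B3LYP-D3(BJ)/def2-SVP in the gas phase for the methylsulfonyl member, -53.3 kcal/mol, is lower than that for the methyl member, -49.7 kcal/mol.

Returning to the barrier, the barrier in electronic energy above the separated molecules at B3LYP-D3(BJ)/def2-SVP in the gas phase for the methylsulfonyl member, 4.8 kcal/mol, is lower than that for the methyl member, 6.9 kcal/mol.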